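`C[Se@@:6](=[O:3])[CH2:4]/[CH:8]=[CH:1]/C1CC1>>C[Se:6][O:3][C@H:1](C1CC1)[CH:8]=[CH2:4]`

`C[Se@@:6](=[O:3])[CH2:4]/[CH:8]=[CH:1]/c1ccccc1Cl>>C[Se:6][O:3][C@H:1](c1ccccc1Cl)[CH:8]=[CH2:4]`

The two reactions drawn here belong to one class: read from left to right, each is a [2,3]-sigmatropic rearrangement of an allylic sulfoxide or selenoxide (the Mislow-Evans type).

One change between the two structures: the group on C1, a cyclopropyl ring in the cyclopropyl member and a 2-chlorophenyl ring in the 2-chlorophenyl member. Everything else is drawn alike. Each reactant is an allylic selenoxide. Se6 carries a methyl group and the double-bonded oxygen O3, and it is joined to the methylene carbon C4. C4 is joined to C8, and C8 is double-bonded to C1, with the double bond drawn trans. In both members C1-O3 forms and C4-Se6 breaks, in the same step. C1-C8 drops to a single bond, C8-C4 rises to a double bond, and Se6-O3 drops to a single bond. At the transition state the reacting atoms form a ring of five atoms: C1, C8, C4, Se6 and O3. The changed group sits directly on C1, an atom that gains a bond, and it stands outside that ring. In the 2-chlorophenyl member the chlorine is on the ring carbon next to the one joined to C1. In each product, C1 is a stereocentre carrying hydrogen, the changed group, O3 and C8. C8 is double-bonded to C4, now a methylene end, and O3 is singly bonded to Se6, which keeps its methyl group.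

The barriers are told at B3LYP-D3(BJ)/def2-SVP, in the gas phase, all of them; for either member a barrier is the height above the reactant at its lowest located minimum; which barrier is the lower is said only for gaps over 1.0 kcal/mol; both kinds of energy are asked on one set of geometries, optimised at B3LYP-D3(BJ)/def2-SVP, with the harmonic frequencies from there; 298.15 K and 1 atm, ideal gas, are the conditions of the free energies.

For the cyclopropyl member the barrier in electronic energy is 9.0 kcal/mol, for the 2-chlorophenyl member it is 8.1 kcal/mol; the gap, 0.9 kcal/mol, is too close to call.

In free energy the calculation gives 9.0 kcal/mol for the cyclopropyl member and 7.7 kcal/mol for the 2-chlorophenyl member: the two lie 1.3 kcal/mol apart, and the 2-chlorophenyl member has the lower barrier.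

With the change of the kind of energy the cyclopropyl member's barrier moves by 0.0 kcal/mol and the 2-chlorophenyl member's by -0.4 kcal/mol: the gap (the 2-chlorophenyl member's barrier less the cyclopropyl member's) goes from -0.9 kcal/mol to -1.3 kcal/mol and so moves by 0.4 kcal/mol.

Among 156 counted pairs that 125 reactions of the class form, the same change of the kind of energy moves a barrier by 0.3 kcal/mol in the median and a pair's gap by 0.4 kcal/mol, sizes without sign; eight of ten gaps move by 0.9 kcal/mol or less; of the 86 pairs whose gap is called in electronic energy, the order is kept in free energy by 76, turned round by none and too close to call for 10; this pair is among those counted.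

Should a further pair of this class come up, the estimate of the gap in free energy is the gap in electronic energy, to within 0.9 kcal/mol in eight cases of ten; against a gap's 0.4 kcal/mol, a barrier's own median move is 0.3 kcal/mol: no more; what is counted is how the change of the kind of energy carries through a pair, not the error of the harmonic treatment.

With 0.4 kcal/mol, the move of this pair's gap lies within the 0.9 kcal/mol that eight of ten keep; in electronic energy the two are too close to call; in free energy the 2-chlorophenyl member has the lower barrier.

How often such an estimate holds was counted on some computed cases of the class; for further cases it may hold less often.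

With the geometries unchanged, a better level, ωB97M-V/def2-TZVP, gives electronic barriers of 16.8 kcal/mol for the cyclopropyl member and 17.2 kcal/mol for the 2-chlorophenyl member. In free energy, by the same corrections as above, they become 16.8 kcal/mol for the cyclopropyl member and 16.8 kcal/mol for the 2-chlorophenyl member, so there the two barriers are too close to rank.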